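`Fc1cccc([CH2:9][C:2](=[O:6])[N-:8][Cl:1])c1`

C9-N8 has to form, and C9-C2 and N8-Cl1 have to break: those are the three bonds I read out of `Fc1cccc([CH2:9][C:2](=[O:6])[N-:8][Cl:1])c1>>Fc1cccc([CH2:9][N:8]=[C:2]=[O:6])c1.[Cl-:1]`. The step drawn here, read from left to right, is a Hofmann rearrangement of an N-haloamide anion to an isocyanate and a halide ion. Now I go through the atoms. On the left, N8 carries the negative formal charge. N8 holds Cl1 and C2. C2 holds O6 through a double bond and C9 through a single bond. C9 is a methylene carbon on a six-membered ring that bears one fluorine. On the right, C9 stands on N8. C2 is bonded to N8 and O6 and to nothing else. C2-N8 rises to a double bond. Cl1 stands apart as a chloride ion with the negative charge. So the methylene carbon C9 moves from C2 to N8, and Cl1 leaves N8. The ring itself keeps all its bonds as drawn. That settles the bookkeeping.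

The drawing tells me what changes. It leaves open where the transition state lies and how the bonds are timed against each other. For that I turn to the calculation. Energies are given in electronic energy at B3LYP-D3(BJ)/ma-def2-SVP (with p functions on hydrogen) in a conductor-like polarizable continuum model of water, unless something else is named, and a barrier is counted from the minimum at the reactant end of the path; the geometries were optimised in that medium too. By bond order is meant the Wiberg bond order in the IAO basis.

I keep my eyes on C9-N8, C9-C2 and N8-Cl1: at 2% of the stretch of the path in which the bonds change the electronic energy at B3LYP-D3(BJ)/ma-def2-SVP (with p functions on hydrogen) in a conductor-like polarizable continuum model of water is 4.6 kcal/mol above the minimum at the reactant end of the path, with C9-N8 at 2.33 Å (bond order 0.04), C9-C2 at 1.58 Å (0.87), N8-Cl1 at 2.00 Å (0.82).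

Where does the transition state lie? The transition state lies at 36% of the stretch of the path in which the bonds change. The climb to it is a barrier in electronic energy above the minimum at the reactant end of the path at B3LYP-D3(BJ)/ma-def2-SVP (with p functions on hydrogen) in a conductor-like polarizable continuum model of water that comes to 14.3 kcal/mol. Right beside it I place a barrier in electronic energy above the minimum at the reactant end of the path at ωB97M-V/def2-TZVP//B3LYP-D3(BJ)/ma-def2-SVP (with p functions on hydrogen) in a conductor-like polarizable continuum model of water that comes to 22.0 kcal/mol.

How far have the three bonds come there? The three forming and breaking bonds have made 43% of their change in bond order at the transition state, on average: by that measure (under 40% early, over 60% late) it is central; where it lies on the way, in per cent of the stretch, is another measure. Is N8-Cl1 further along there than C9-N8 and C9-C2? At the transition state, N8-Cl1 is further along than C9-N8, and at the transition state, N8-Cl1 is further along than C9-C2.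

Do N8-Cl1 and C9-N8 change together, or one after the other? Along the path N8-Cl1 changes before C9-N8. At what point of the stretch does each of the three bonds reach its midpoint? N8-Cl1 is half changed at 29% of the stretch of the path in which the bonds change, C9-C2 is half changed at 41% of that stretch, and C9-N8 is half changed at 56% of that stretch. I write down the shape of the path: along the path the bonds change in one stage.

Now I read C9-N8 once more, with C9-C2 and N8-Cl1 beside it: at 97% of the stretch of the path in which the bonds change the electronic energy at B3LYP-D3(BJ)/ma-def2-SVP (with p functions on hydrogen) in a conductor-like polarizable continuum model of water is 25.4 kcal/mol below the minimum at the reactant end of the path, with C9-N8 at 1.52 Å (bond order 0.87), C9-C2 at 2.16 Å (0.05), N8-Cl1 at 3.12 Å (0.01). At 97% of that stretch the path is not yet at its end: the energy there lies 17.2 kcal/mol above the minimum at the product end of the path. The step comes out with a -42.6 kcal/mol reaction energy in electronic energy between the minima at the two ends of the path at B3LYP-D3(BJ)/ma-def2-SVP (with p functions on hydrogen) in a conductor-like polarizable continuum model of water. This step's reaction energy is better taken from ωB97M-V/def2-TZVP, which on the same geometries gives -35.4 kcal/mol.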